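In the reaction `C[C:4](/[CH:9]=[N:8]/c1ccc(-c2ccoc2)cc1)=[N+:7]=[N-:6]>>C[c:4]1[cH:9][n:8](-c2ccc(-c3ccoc3)cc2)[n:6][n:7]1`, a methyl group sits on the diazo carbon C4, a single hydrogen on the neighbouring imine carbon C9, and an aryl group on the imine nitrogen N8. As drawn, from left to right, this step is a ring closure of an alpha-diazoimine to a 1,2,3-triazole. The reactant `C[C:4](/[CH:9]=[N:8]/c1ccc(-c2ccoc2)cc1)=[N+:7]=[N-:6]` is an open-chain molecule whose reacting atoms run in the order N6, N7, C4, C9, N8. N6 is the terminal nitrogen of the diazo group and carries its formal negative charge; N7 is the central nitrogen and carries the formal positive charge. As drawn, N7 is doubly bonded to both N6 and C4, C4 is singly bonded to C9, and C9 is doubly bonded to N8. The aryl group is a benzene ring with two substituents para to each other: N8 at one end and, at the other, a furan ring bound through a carbon beta to its oxygen. No bond of the aryl group or of the methyl group stands among those that change. One bond forms, N8-N6, and it joins the two ends of the chain, so a ring closes. Three other bonds change in order, with the new ring read in its Kekulé form. C9-C4, drawn single in the reactant, gains double-bond character, while N8-C9 and C4-N7, each drawn double in the reactant, become single bonds of the new ring; N7-N6 stays double in that form. The product `C[c:4]1[cH:9][n:8](-c2ccc(-c3ccoc3)cc2)[n:6][n:7]1` is a neutral triazole with a five-membered ring, in which N8 now bears the aryl group as a ring nitrogen, C4 the methyl group and C9 its hydrogen, while N6 and N7 bear no substituent. Geometries from B3LYP-D3(BJ)/def2-SVP; on them electronic energies in the gas phase, barriers from the minimum at the reactant end of the path. This step's barrier reads 11.1 kcal/mol at M06-2X/def2-TZVP and 8.9 kcal/mol at ωB97M-V/def2-TZVP, a move by -2.2 kcal/mol. For that change the class's median is -2.2 kcal/mol over 31 steps computed alike; eight of ten lie between -2.3 kcal/mol and -2.2 kcal/mol; this step lies at the upper edge of that span. A next step of this class computed alike: its barrier at M06-2X/def2-TZVP plus the class's median, give or take 0.1 kcal/mol, is what to expect at ωB97M-V/def2-TZVP: it held in eight of ten or more of these steps. For this step the sum is 8.9 kcal/mol and the barrier at ωB97M-V/def2-TZVP 8.9 kcal/mol: 0.0 kcal/mol apart, within the allowance; without the median added the miss is 2.2 kcal/mol; this step is itself among the 31 steps counted.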